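`Cc1cc(-c2ccc(C(F)(F)F)cc2)c[c:1]([N:3]=[N+:4]=[N-:2])[n:5]1`

Start with me at the reactant end of the path, and read the structure with me. You have a pyridine ring with three substituents: a methyl group, a phenyl ring bearing a trifluoromethyl group, and an azide chain. The chain hangs on C1, and its nitrogens run N3, N4, N2, with N2 at the free end. C1 is also bonded to the ring nitrogen N5. Here is the whole change as drawn: `Cc1cc(-c2ccc(C(F)(F)F)cc2)c[c:1]([N:3]=[N+:4]=[N-:2])[n:5]1>>Cc1cc(-c2ccc(C(F)(F)F)cc2)c[c:1]2[n:3][n:4][n:2][n:5]12`

As drawn, from left to right, this step is an azide-tetrazole ring closure.

Now compare the two sides with me. N5 and N2 are unbonded on the left and bonded on the right, so N5-N2 forms. That one new bond closes a ring through C1, N3, N4, N2 and N5. C1 is the one carbon of that new ring, and it belongs to both rings, as does N5. On the left, N4 carries a formal positive charge and N2 a formal negative charge; on the right, neither atom carries a formal charge. Look at the product as a whole: a five-membered ring with four nitrogens and one carbon shares an edge with the six-membered ring, and the methyl group and the aryl ring stay on the carbons that held them.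

You have met the atoms that matter, so let us walk the path from this end, with two settings fixed for everything that comes.

The setting, unless another is named: electronic energy, B3LYP-D3(BJ)/def2-SVP, the gas phase, with a barrier measured from the minimum at the reactant end of the path. The bond orders are of Wiberg's kind, in the IAO basis.

Keep your eye on N5-N2. Where does the transition state lie? The transition state comes at 47% of the stretch of the path in which the bonds change. Turn to N5 and N2 at that saddle point: 47% of the way along the stretch of the path in which the bonds change, the electronic energy at B3LYP-D3(BJ)/def2-SVP in the gas phase lies 19.9 kcal/mol above the minimum at the reactant end of the path; N5-N2 measures 2.00 Å (bond order 0.43).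

How high is the climb, then? The climb comes out as a barrier of 19.9 kcal/mol above the minimum at the reactant end of the path, in electronic energy at B3LYP-D3(BJ)/def2-SVP in the gas phase. Beside it stands a barrier of 19.6 kcal/mol above the minimum at the reactant end of the path, in electronic energy at ωB97M-V/def2-TZVP//B3LYP-D3(BJ)/def2-SVP in the gas phase.

How far has the bond change come at the transition state? Judged by how far the bond change has come at the transition state, 36% (under 40% early, over 60% late), the transition state is early; the per cent of the stretch says where it lies on the way, which is another measure. The path runs in one stage.

Where along the stretch does the new bond reach the midpoint of its change? N5-N2 has made half of its change by 60% of the stretch of the path in which the bonds change. Go on along the path and look at N5-N2 again: 73% of the way along the stretch of the path in which the bonds change, the electronic energy at B3LYP-D3(BJ)/def2-SVP in the gas phase lies 15.8 kcal/mol above the minimum at the reactant end of the path; N5-N2 measures 1.71 Å (bond order 0.78).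

At 73% of that stretch the path is not yet at its end: the energy there lies 16.1 kcal/mol above the minimum at the product end of the path. The calculation gives a -0.3 kcal/mol reaction energy between the minima at the two ends of the path, in electronic energy at B3LYP-D3(BJ)/def2-SVP in the gas phase.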